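`C/[CH:8]=[CH:3]/[CH2:1][B-:2](F)(F)[N+:4](CC#N)=[CH2:5]>>C[C@H:8]([CH2:5][N:4](CC#N)[B:2](F)F)[CH:3]=[CH2:1]`

`CC(C)[N+:4](=[CH2:5])[B-:2](F)(F)[CH2:1]/[CH:3]=[CH:8]/C>>CC(C)[N:4]([CH2:5][C@H:8](C)[CH:3]=[CH2:1])[B:2](F)F`

As drawn, from left to right, either reaction is a transfer of the allyl group from boron to the imine carbon within the adduct of an allylborane with an imine, over a ring of six, giving an aminoborane.

The cyanomethyl member and the isopropyl member share their reacting core. B2 carries two fluorines and a butenyl chain: C1 is bonded to boron, C3 and C8 make up the carbon-carbon double bond, and C8 bears a methyl group. B2 is also bonded to N4, which holds a double bond to the methylene carbon C5. N4 carries the formal plus charge and B2 the formal minus charge. The atoms C8, C3, C1, B2, N4 and C5 make up the ring of six. In both reactions, C8-C5 forms and C1-B2 breaks. C3-C1 rises to a double bond, while C8-C3 and N4-C5 each drop to a single bond.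

One group differs, the one on N4. The cyanomethyl member has a methylene carrying a cyano group there, and the isopropyl member has a carbon carrying two methyl groups. This group sits directly on N4, a ring atom next to C5, which takes the new bond, and next to B2, which gives up its bond to carbon. Each product is an uncharged aminoborane: N4 is bonded to C5 and B2, B2 keeps its two fluorines, and C8 carries the methyl group, a hydrogen, C5 and a vinyl group made of C3 and C1.

The level and the medium stay the same throughout: B3LYP-D3(BJ)/def2-SVP, in the gas phase; the geometries come from B3LYP-D3(BJ)/def2-SVP for both kinds of energy, the harmonic frequencies from the same level; the zero of both barriers is the reactant at its lowest located minimum; gaps of 1.0 kcal/mol or less are left uncalled; zero-point-corrected means that the zero-point energy of the harmonic vibrations is added to the electronic energy.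

The barriers in electronic energy are 3.0 kcal/mol for the cyanomethyl member and 7.5 kcal/mol for the isopropyl member; the cyanomethyl member's is the lower by 4.5 kcal/mol.

The cyanomethyl member comes to a barrier of 3.6 kcal/mol in the zero-point-corrected energy, the isopropyl member to one of 7.8 kcal/mol: the cyanomethyl member has the lower barrier, by 4.2 kcal/mol.

Between electronic energy and the zero-point-corrected energy the two barriers move by +0.6 kcal/mol (the cyanomethyl member) and +0.3 kcal/mol (the isopropyl member); with its sign, as the isopropyl member's barrier less the cyanomethyl member's, the gap reads +4.5 kcal/mol and then +4.2 kcal/mol: a move of 0.3 kcal/mol.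

For the 101 pairs counted in this class, which 97 reactions make up, by size, the median move is 0.3 kcal/mol for a barrier and 0.1 kcal/mol for a gap, and eight gaps of ten move by 0.2 kcal/mol or less; the order that is called in electronic energy, in 71 pairs, stands in the zero-point-corrected energy in 69, is turned round in none and is too close to call in 2; the count takes in this pair too.

For a further pair of this class, carry the gap over from electronic energy to the zero-point-corrected energy unchanged and allow 0.2 kcal/mol, which covers eight cases of ten; a barrier by itself moves by 0.3 kcal/mol in the median, at least twice as far as a gap (0.1 kcal/mol); these numbers leave aside how near the harmonic treatment comes to the truth.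

For this pair the gap's move is 0.3 kcal/mol: beyond the 0.2 kcal/mol that covers eight cases of ten; the cyanomethyl member has the lower barrier in electronic energy and in the zero-point-corrected energy alike: the order holds.

How often such an estimate holds was counted on some computed cases of the class; for further cases it may hold less often.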